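I begin with the drawing: `[C@H]1(C)[C@H](OC(=O)[C@@H](O)[C@@H]1[OH:2])COCc1ccccc1.[C:6](C)([n+:4]1cn(C)cc1)=O.C(=O)(C)[O-:7]>>c1ccccc1COC[C@H]1OC([C@@H](O)[C@@H]([C@H]1C)[O:2][C:6](=O)C)=O.[OH:7]C(=O)C.[n:4]1ccn(c1)C`.

The substrate is a six-membered ring ester. O2 is a hydroxyl oxygen on a ring carbon, and H2 is its hydrogen. That ring carbon has a methyl-bearing carbon on one side and a second hydroxyl-bearing carbon on the other. C6 is the acetyl carbon of the acetyl methylimidazolium. It bears a methyl group and a carbonyl oxygen, and it is bonded to N4 of a five-membered ring. That ring has a positive formal charge at N4, and its other nitrogen carries a methyl group. O7 is an oxygen of the acetate, with a negative formal charge.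

Now the changes. O2-C6 forms and C6-N4 breaks. O2-H2 breaks and H2-O7 forms. In the products O2 carries the acetyl group, O7 carries the former H2, and N4 is a neutral ring nitrogen.

The step is an acyl transfer from an acyl imidazolium ion to an alcohol, with a carboxylate taking the proton.

That leaves me with open questions. At the transition state, how long is O2-C6? How much bond order remains in C6-N4? Does H2 sit nearer O2 or nearer O7? How high does the barrier lie, and where does the step come out?

One note on the measure: Wiberg bond orders were taken from GFN2-xTB.

I take C6-N4 now. I note C6-N4 measuring 1.44 Å at the reactant end. Then I read C6-N4 measuring 1.50 Å at the saddle point and C6-N4 with a bond order of 0.84.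

Now O2 and C6. The calculation places O2-C6 measuring 1.98 Å in the transition structure and O2-C6 with a bond order of 0.32. Beside that I set O2-C6 measuring 1.36 Å at the end of the path.

Now H2, between O2 and O7. I note O2-H2 at 1.00 Å at the reactant end of the path. Then I read O2-H2 measuring 1.32 Å at the transition state and O2-H2 with a bond order of 0.29. On the acetate side I find H2-O7 of length 1.11 Å in the transition structure and H2-O7 with a bond order of 0.55. Beside that I set H2-O7 measuring 0.97 Å at the path's end.

I turn to the energy, and I fix the convention: barriers count from the minimum at the start of the path, in gas-phase electronic energy; at the reactant end the molecules lie together as one complex. Energies and coordinates were obtained with the neural network potential OrbMol v2. The potential imitates ωB97M-V/def2-TZVPD. Electronic energies were corrected by a small network trained on similar steps at the potential's target DFT level.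

What is the barrier? The computation returns a 10.6 kcal/mol barrier. The start is one located arrangement of the partners, in one conformer, which need not be the lowest.

Where does the step come out? I read an energy of reaction of -15.1 kcal/mol, between the two end minima, with the products together as one complex. Electronic energies include no zero-point energy, while a hydrogen moves in this step. At the end of this path the imidazole has left the carbon; a shallow tetrahedral adduct on the way is not ruled out at the reference level.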